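`[O:4]=[C:7]([N:2]([CH3:1])[c:6]1nccc(c1)C)[c:5]1[cH:3]cc(N2Cc3ccccc3CC2)nc1`

Start with the rings. A pyridine ring with a methyl group on it carries the amide nitrogen N2 at C6, the carbon beside its ring nitrogen. Another pyridine ring holds the carbonyl carbon C7 at C5, and C3 is a ring carbon beside C5. Opposite C5 on that ring sits a tetrahydroisoquinoline, a benzene ring fused to a saturated nitrogen-containing ring, attached through its nitrogen. Here is the whole thing: `[O:4]=[C:7]([N:2]([CH3:1])[c:6]1nccc(c1)C)[c:5]1[cH:3]cc(N2Cc3ccccc3CC2)nc1`.

What happens here is a turn about the carbon-nitrogen bond of an N-aryl amide. On the C7 end of this bond sit O4 and the ring reached through C5, while the N2 end holds the methyl carbon C1 and the methylated pyridine reached through C6. OrbMol v2 (a neural network potential) supplied both energies and geometries.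

The drawing leaves a few things open, and I want them written down before reading the numbers. Which group sits on the oxygen side at each end of the motion? How far do the torsions travel? Does the bond stretch on the way over, and does N2 stay flat? What else turns along with it? What does the crossing cost, and does the end form sit level with the start?

Shape around the amide comes next. The side of O4 is held by C1 in the first minimum and by C6 in the second minimum. The torsion angle O4-C7-N2-C1 is about 5° in the first minimum, 81° at the transition state and about 130° in the second minimum. The torsion O4-C7-N2-C6 goes from about -150° through -65° at the transition state to about -25°. At the transition state C1 and C6 straddle the carbonyl plane and lean toward O4. C7-N2 is 1.39 Å in the first minimum, 1.45 Å in the transition state and 1.41 Å in the second minimum. The total of the bond angles around N2 reads about 350° in the transition structure, against 354° in the first minimum and 355° in the second minimum. A turn about C6-N2 comes with the motion. OrbMol v2 stands in for ωB97M-V with def2-TZVPD.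

Now the ring on the carbonyl side gets its turn. C7-C5 turns as well on the way. C7-C5 is 1.49 Å in the first minimum, 1.47 Å at the saddle point and 1.49 Å in the second minimum. In the first minimum the departure from flat about C7-C5 is about 25°, at the transition state about 10°, in the second minimum about 25°.

Energies are the last item in these notes. Counting starts at the starting form, in gas-phase electronic energy, unless noted. The path runs over a saddle point 7.4 kcal/mol above the start in electronic energy, with a barrier of 7.4 kcal/mol in free energy (298 K, one atmosphere, low modes treated after Grimme) listed beside it. The barrier comes from a single starting conformer. The end lies 5.5 kcal/mol above the start in electronic energy. The free energy of the step at 298 K comes to 5.3 kcal/mol. The profile finishes with a barrier of 1.9 kcal/mol in electronic energy for the way back. Only one of the two ways over the top was computed.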